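In the reaction `c1cc(C(=O)N(C2CCCCC2)C[c:6]2nc([nH][cH:5]2)-c2ccccc2)ccc1OC.[CH3:9]>>[C@H:5]1([C:6](CN(C2CCCCC2)C(c2ccc(cc2)OC)=O)N=C(N1)c1ccccc1)[CH3:9]`, C5 carries one hydrogen and is bonded to C6 and to the ring nitrogen that bears a hydrogen. Its ring neighbour C6 carries the methylene group that joins the ring to the amide nitrogen, and C6 is also bonded to the second ring nitrogen. The carbon between the two ring nitrogens bears a phenyl group. The amide nitrogen bears a cyclohexyl group and an acyl group with a methoxyphenyl ring. C9 is the carbon of the methyl radical.

The change drawn is an addition of a small carbon radical to a ring carbon of a five-membered aromatic ring.

Which bonds change? C5-C9 is the new bond, and C6-C5 drops to a single bond. In the product C5 carries its hydrogen and the new methyl group, and C6 is drawn as a radical carbon with three bonds. The ring keeps its five members.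

How long is the new bond at the transition state, and how far has C6-C5 stretched there? The calculation finds a C5-C9 length of 2.23 Å at the saddle and a C6-C5 distance of 1.40 Å in the transition structure.

What do the two sides offer for comparison? The ring bond has C6-C5 measuring 1.36 Å at the reactant end and a C6-C5 distance of 1.51 Å at the path's product end. Beside it stands a C5-C9 distance of 1.53 Å at the product end of the path.

What is the barrier, and what is the reaction energy? One convention covers the energies: the measure is gas-phase free energy (Grimme's treatment of low modes, 1 atm and 298 K), from the isolated molecules. The source of both geometries and energies is a neural network potential named OrbMol v2. The addition at C5 has a barrier of 17.6 kcal/mol. For the whole step the calculation finds a reaction energy of -12.6 kcal/mol between the separated, relaxed molecules of both sides. A single starting conformer stands behind the barrier. The potential approximates ωB97M-V/def2-TZVPD. A shift fitted to DFT on similar steps raised the energy of the separated reactants by four tenths of a kcal/mol.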